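What do I have in front of me? `[H]/[N:1]=[N:14]/[C:2](N)([NH:8]C)[NH:7]C>>C/[N:8]=[C:2](\N)[N:14]([NH2:1])[NH:7]C` is the first reaction, and `[H]/N=[C:9](\C)[N:5](O)[C:4](C)=[O:6]>>[H]/N=[C:9](\C)[O:6]/[C:4](C)=[N:5]/O` is the second reaction. I read the drawings before anything else. Both are open chains, with no ring drawn on either side of either arrow and no formal charge anywhere. Each starting molecule has eight heavy atoms. The elements part company at once: five nitrogens and three carbons in the first reaction, four carbons, two nitrogens and two oxygens in the second reaction.

I take the first reaction now. One molecule goes in, and its centre is C2. That carbon carries four nitrogens, all on single bonds. One is a plain amino group. Two are methylamino groups, N7 and N8, each with a methyl and one hydrogen. The fourth is N14, the inner end of a diazenyl group. N14 is double-bonded to N1, and N1 carries one hydrogen. The hydrogen on N8 is H8, and I keep my eye on it.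

Now I walk the product atom by atom. The former H8 sits on N1 there. N8-H8 breaks and N1-H8 forms. Next, N7 has left the central carbon and sits on N14. N7-C2 breaks and N14-N7 forms. That makes two bonds forming and two breaking. Two further bonds change their order. C2-N8 rises to a double bond. N14-N1 drops to a single bond. The reacting atoms form a ring of six atoms at the transition state: N1, H8, N8, C2, N7 and N14.

I check what is new at the end. C2 now has three neighbours, all nitrogen, and one of them, N8, is joined to it by a double bond. N8 keeps its methyl and carries no hydrogen. N1, N14 and N7 stand in a row of three nitrogens on single bonds, with N14 in the middle, still attached to C2. N1 has become an amino end with two hydrogens. The nitrogen-nitrogen double bond is gone. The plain amino group on C2 comes through untouched, and so do both methyls. I count the bonds to hydrogen in the starting molecule: three on each methyl, two on the amino group, one each on N1, N7 and N8, eleven in all.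

The level is ωB97M-V/def2-TZVP on geometries from B3LYP-D3(BJ)/def2-SVP in the gas phase throughout; each barrier is counted from the minimum at the reactant end of the path. Temperature 298.15 K; zero-point and thermal terms from a frequency calculation at B3LYP-D3(BJ)/def2-SVP.

For the first reaction, in kcal/mol: 57.6 in electronic energy, 53.7 with zero-point energy, 53.7 as an enthalpy, 53.8 as a free energy (harmonic, 1 atm), 53.7 as a free energy (low modes after Grimme, 1 M).

The second reaction starts again from one molecule, and its hub is N5. That nitrogen carries three groups on single bonds: a hydroxyl group, C4 and C9. C4 bears a methyl and is double-bonded to O6: an acetyl group. C9 bears a methyl and is double-bonded to a nitrogen with one hydrogen, an imine end. On the product side C9 sits on O6. C9-O6 forms and C9-N5 breaks. One bond forms and one breaks. C4-N5 rises to a double bond. C4-O6 drops to a single bond. The reacting atoms form a ring of four atoms at the transition state: C9, N5, C4 and O6.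

At the end O6 bridges C4 and C9, a link between two carbons through oxygen that was absent at the start. N5 is now a doubly bonded nitrogen on C4, and it keeps its hydroxyl group. The carbon-oxygen double bond of the acetyl group is gone. C9 comes across with its methyl and its imine end intact. Every hydrogen stays on its atom: three on each methyl, one on the hydroxyl oxygen, one on the imine nitrogen, eight bonds to hydrogen on each side.

From electronic energy to free energy, the second reaction's barrier in kcal/mol reads 57.1 (electronic energy), 54.7 (zero-point energy added), 55.0 (enthalpy), 54.3 (free energy, harmonic, 1 atm), 54.4 (free energy, low modes after Grimme, 1 M).

Each arrow has one molecule on its left and one on its right. From 1 atm to 1 M neither free-energy barrier moves: in each reaction one species becomes one saddle point. Apart from the standard state, the last step moves the first reaction's barrier by about 0.0 and the second's by about 0.0 kcal/mol: the low modes' treatment after Grimme.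

I go back to the drawings and lay them next to each other. One group moves in each. N7 with its methyl goes from C2 to N14, two atoms bonded to each other. C9 with its methyl and imine end goes from N5 to O6, two atoms that share the neighbour C4. Each drawing also swaps one double bond for another. The double bond between N14 and N1 gives way to one between C2 and N8. The double bond between C4 and O6 gives way to one between C4 and N5. The differences are plain too. One drawing closes a ring of six atoms at its transition state, the other a ring of four. One moves H8 between two nitrogens as well as a group, the other moves a group alone. The atoms at work are all nitrogen apart from C2 and H8 in one, and two carbons, one nitrogen and one oxygen in the other.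

Laid side by side, in the first reaction a hydrogen is among the atoms whose bonds form or break, in the second reaction none is; both start from one molecule and end as one; the two are paired because their electronic barriers lie within 5.0 kcal/mol, their heavy atoms within three, they share no molecule and are not of one class. In electronic energy and in free energy (low modes after Grimme, 1 M) alike the two barriers lie within 1.0 kcal/mol of each other. Zero-point energy gives -1.5, the step to enthalpy -0.3, the step to free energy +0.8 and the last step -0.2 kcal/mol to the first reaction's barrier less the second's: in sum -1.2 kcal/mol, from +0.5 kcal/mol in electronic energy to -0.7 kcal/mol in free energy (low modes after Grimme, 1 M); a plus raises the first reaction's barrier against the second's. The largest of the four parts is that of zero-point energy; that step leads in 74 of every 100 pairs of this kind (a hydrogen at the changing bonds in one reaction alone; both from one molecule to one) drawn as this one is, computed alike, in which one step leads at all; the parts of zero-point energy and of the step to free energy have opposite signs. With zero-point energy the first reaction's barrier changes by -3.9 and the second reaction's by -2.4 kcal/mol: the lower step, by 1.5 kcal/mol, is the first reaction's.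

N8-H8 breaks, and in the drawing it sits on a methylamino nitrogen bonded to the central carbon C2. The first reaction has eleven modes above 2,500 cm-1 in the reactant and ten at the saddle point; the second has eight and eight; in both the first count equals the number of bonds to hydrogen atoms; in the first reaction one bond to hydrogen breaks, N8-H8, and one such mode is missing at the saddle point; in the second reaction none breaks and none is missing. Each drawing divides into its bonds to hydrogen and everything else, and of the two zero-point steps the modes above 2,500 cm-1 give -5.0 in the first reaction and +0.5 kcal/mol in the second, 5.5 kcal/mol apart, the lower in the first reaction; all other modes together give +1.1 in the first and -2.9 kcal/mol in the second. Back on my own pair, with one hydrogen travelling between two nitrogens in one drawing alone, as in 79 of 100 pairs of this kind, the reaction with a hydrogen among the atoms whose bonds form or break has the lower zero-point step; this share is counted over all pairs of the kind, and asks only which zero-point step is the lower. The modes above 2,500 cm-1 are the stretches of the bonds to hydrogen; in the first reaction the hydrogen whose bond breaks has no such stretch at the saddle point, and that stretch's zero-point energy comes off the barrier; the modes above 2,500 cm-1 put 5.5 kcal/mol between the two zero-point steps, and all other modes together take back 4.0 kcal/mol of it.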